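Let us begin with what the forecaster could see and what stayed hidden from it. It had the structures, the bonds that change, the level and the medium; it had no number of the calculation. We put the same thing on the board: `COC(=O)O[C:3](=[CH2:9])[CH2:1][S:4][C:6]#[N:5]>>COC(=O)O[C:3]([CH2:9][N:5]=[C:6]=[S:4])=[CH2:1]`.

Read from the left, C1 carries S4, S4 is joined to C6, and C6 has a triple bond to N5. C3 bears the carbonate oxygen, is joined to C1 and has a double bond to its methylene end, C9. On the right, N5 is bonded to C9, C6 sits between N5 and S4 with a double bond to each, and the double bond from C3 now runs to C1. In the drawing N5-C9 forms and S4-C1 breaks, while C3-C9 drops to a single bond and C1-C3 rises to a double bond.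

As drawn, from left to right, this step is a [3,3]-sigmatropic rearrangement of an allylic cyanate or thiocyanate to an isocyanate or isothiocyanate.

What can we reason from that alone? The forecaster pictured C1, S4, C6, N5, C9 and C3 as one ring at the transition state. It reasoned that both partial bonds would be long there. The forecaster expected the carbonate oxygen on C3 to stabilise the allyl character of that transition state. The forecaster reasoned that this oxygen should lower the barrier a little. The forecaster judged that S4-C1 would be stretched well beyond a normal single bond. It reasoned that N5-C9 would still be long. On the barrier and on each of the two distances the forecaster guessed one figure. The forecaster concluded that the transition state would be central.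

Now we turn to the calculation, and the energy of the step is our next question. What follows is electronic energy at B3LYP-D3(BJ)/def2-TZVP on geometries from B3LYP-D3(BJ)/def2-SVP in the gas phase, with each barrier counted from the reactant at its lowest located minimum, wherever nothing else is named. The step faces a barrier that comes to 22.1 kcal/mol in electronic energy above the reactant at its lowest located minimum at B3LYP-D3(BJ)/def2-TZVP//B3LYP-D3(BJ)/def2-SVP in the gas phase. The blind forecast of 26.0 kcal/mol for the barrier in electronic energy above the reactant at its lowest located minimum at B3LYP-D3(BJ)/def2-TZVP//B3LYP-D3(BJ)/def2-SVP in the gas phase proved 3.9 kcal/mol too high. Across the whole step we have a -7.3 kcal/mol reaction energy in electronic energy between the reactant and the product, each at its lowest located minimum at B3LYP-D3(BJ)/def2-TZVP//B3LYP-D3(BJ)/def2-SVP in the gas phase.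

We go on to the saddle point itself, which carries a single imaginary frequency of 300i cm-1. N5-C9 makes up 70% of the stretching of the two forming and breaking bonds in the imaginary mode, and S4-C1 makes up 30% of the stretching of the two forming and breaking bonds in the imaginary mode. The path runs in one stage.

Take the new bond on the board. The path ends with N5-C9 measuring 1.44 Å at the product end of the path, and the optimised saddle point has N5-C9 measuring 2.13 Å at the transition state. The forecast of 2.30 Å for N5-C9 proved 0.17 Å too long. The bond that goes opens with S4-C1 measuring 1.86 Å at the reactant end of the path and stands at S4-C1 measuring 2.55 Å at the transition state. The forecast of 2.40 Å for S4-C1 proved 0.15 Å too short, which counts as a hit.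

Next we look around the whole ring, and we fix the terms for what comes: bond orders are Wiberg bond orders in the IAO basis and charges are IAO charges, at B3LYP-D3(BJ)/def2-SVP. The two bonds in play show a bond order of 0.32 for N5-C9 at the transition state and a bond order of 0.34 for S4-C1. The unit that held the triple bond has a bond order of 2.40 for N5-C6 next to a bond order of 1.52 for C6-S4. The three carbons have a bond order of 1.40 for C3-C9 next to a bond order of 1.46 for C1-C3. Sulfur carries a charge of 0.24 e on S4 at the reactant end of the path, then a charge of 0.02 e on S4 at the transition state. The methylene end carries a charge of -0.31 e on C9 at the reactant end of the path, then a charge of -0.16 e on C9 at the transition state.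

How far along are the two bonds we began with? N5-C9 has made 32% of its change in bond order, while S4-C1 has made 64% of its change in bond order. On average the two forming and breaking bonds stand at 48% of their change in bond order. The blind forecast that the transition state would be central holds: the saddle point is central. B3LYP-D3(BJ)/def2-TZVP puts this step's barrier too low: on the same geometries ωB97M-V/def2-TZVP gives 30.1 kcal/mol.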